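How well can the transition state of this step be foreseen from the structures alone?

Let us start with what the forecaster could see and what it could not. It could see the drawn structures, the bonds that change, the level and the medium, and it could see no number of the calculation. Here is the step as it was drawn: `CO[c:8]1[cH:2][cH:9]c(=O)o[cH:5]1.c1csc([C:7]#[CH:3])c1>>CO[C:8]1=[CH:2][C@H:9]2C(=O)O[C@@H:5]1[CH:3]=[C:7]2c1cccs1`

The step drawn here, read from left to right, is a Diels-Alder reaction of a 2-pyrone with an alkyne.

Partner A is `CO[c:8]1[cH:2][cH:9]c(=O)o[cH:5]1`, which bears C2, C5, C8 and C9, and partner B is `[CH:3]#[C:7]c1cccs1`, which bears C3 and C7.

Read the drawing slowly. Partner A is a six-membered ring with one oxygen in it. C5 stands beside that oxygen, C9 stands beside the carbonyl carbon, and the methoxy group sits on C8. In partner B, C7 carries the thiophene ring and C3 is the terminal carbon. Two bonds form, C9-C7 and C5-C3, and nothing breaks.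

Now follow the forecaster's thinking. The forecaster reasoned that C5 would be the electron-rich end of the ring. It reasoned that C9 would be the electron-poor end. It expected C5 to reach toward the unsubstituted C3. It expected C9-C7 to trail, because C7 would be shielded by the thiophene ring and would take up the developing charge. The forecaster expected C5-C3 to be the shorter forming bond and C9-C7 the noticeably longer one. For the height of the barrier, the forecaster thought the alkyne a sluggish partner with weak help from the thiophene ring. The methoxy group should help by raising the energy of the diene. The forecaster inferred a figure for the barrier from that balance. The forecaster judged that the transition state would be central between reactants and product.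

Now let us turn to the calculation and take one question at a time. It locates a saddle point with a single imaginary frequency of 468i cm-1. Begin with the bond at the oxygen-bearing carbon, where the optimised structure has C5-C3 measuring 1.92 Å at the transition state.

The forecast of 2.15 Å for C5-C3 came out 0.23 Å too long.

The other forming bond shows C9-C7 measuring 3.09 Å.

The forecast of 2.45 Å for C9-C7 came out 0.64 Å too short.

For scale, the path ends with C9-C7 measuring 1.54 Å at the product end of the path and C5-C3 measuring 1.51 Å.

Next come the orbitals of the separate molecules: the gap from the HOMO of partner B to the LUMO of partner A at B3LYP-D3(BJ)/def2-SVP, 4.3 eV, is smaller than the gap from the HOMO of partner A to the LUMO of partner B at B3LYP-D3(BJ)/def2-SVP, 4.8 eV.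

What does it cost to reach the saddle point? Energies are given in electronic energy at ωB97M-V/def2-TZVP//B3LYP-D3(BJ)/def2-SVP in the gas phase, unless something else is named, and a barrier is counted from the separated molecules. Across the whole step the balance is a reaction energy of -46.1 kcal/mol in electronic energy between the separate, relaxed molecules of the two sides at ωB97M-V/def2-TZVP//B3LYP-D3(BJ)/def2-SVP in the gas phase. For the climb itself, start with its parts: the 16.9 kcal/mol of electronic energy to distort partner A, the 8.8 kcal/mol of electronic energy to distort partner B and the electronic interaction energy of -11.7 kcal/mol between them add up to the barrier of 14.0 kcal/mol in electronic energy above the separated molecules at B3LYP-D3(BJ)/def2-SVP in the gas phase. Then compare the methods side by side: on the geometries optimised at B3LYP-D3(BJ)/def2-SVP, the saddle point's and those of the minima on both sides, the barrier in electronic energy above the separated molecules in the gas phase comes to 14.0 kcal/mol at B3LYP-D3(BJ)/def2-SVP, 20.6 kcal/mol at M06-2X/6-311+G(d,p), 12.5 kcal/mol at PBE0-D3(BJ)/def2-SVP, 23.7 kcal/mol at ωB97X-D/def2-TZVP and 24.0 kcal/mol at ωB97M-V/def2-TZVP.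

The blind forecast of 27.0 kcal/mol for the barrier in electronic energy above the separated molecules at ωB97M-V/def2-TZVP//B3LYP-D3(BJ)/def2-SVP in the gas phase came out 3.0 kcal/mol too high.

That leaves the look of the transition state, so we ask how far each bond has come. The charges are IAO charges and the bond orders are of Wiberg's kind, in the IAO basis, at B3LYP-D3(BJ)/def2-SVP. The two forming bonds show a C5-C3 bond order of 0.49 at the transition state and a C9-C7 bond order of 0.11. C5-C3 stands at 49% of its change in bond order, and C9-C7 stands at 11% of its change in bond order. On average the two forming bonds stand at 30% of their change in bond order. The motion across the saddle point tells the same kind of thing in its own terms: of the stretching of the two forming bonds in the imaginary mode, C5-C3 makes up 96%, and of the stretching of the two forming bonds in the imaginary mode, C9-C7 makes up 4%. The calculation also assigns a synchronicity of 0.37 at the transition state. For the path as a whole, the path runs in two stages through a single transition state, with no minimum between them.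

On where the saddle point lies along the path, the blind forecast that the transition state would be central does not hold: the transition state is early.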